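`CS(=O)(=O)[N:7]=[N+:4]=[N-:6].CC(=O)N[C:3](C)=[CH2:8]`

What does exchanging the acetamido group on C3 for a methylsulfonyl group do to the barrier and the transition state of this addition of an azide to an alkene?

The azide `CS(=O)(=O)[N:7]=[N+:4]=[N-:6]` is the same in both members. Its partner is the alkene `[CH2:8]=[C:3](C)NC(C)=O` in the acetamido member and the alkene `[CH2:8]=[C:3](C)S(C)(=O)=O` in the methylsulfonyl member. In each alkene, C3 carries a methyl group and the varied group, and C8 is the methylene end. In the azide, N7 carries a methylsulfonyl group and N6 is the terminal nitrogen. The two reactions as drawn are `CS(=O)(=O)[N:7]=[N+:4]=[N-:6].CC(=O)N[C:3](C)=[CH2:8]>>CC(=O)N[C@:3]1(C)[N:6]=[N:4][N:7](S(C)(=O)=O)[CH2:8]1` and `CS(=O)(=O)[N:7]=[N+:4]=[N-:6].CS(=O)(=O)[C:3](C)=[CH2:8]>>CS(=O)(=O)[N:7]1[N:4]=[N:6][C@:3](C)(S(C)(=O)=O)[CH2:8]1`. N7-C8 forms and N6-C3 forms, and C8-C3 and N4-N7 each drop to a single bond. The product ring has five atoms, three of them nitrogen and two carbon. The varied group therefore sits directly on an atom that gains a bond.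

The forecaster reasoned that the sulfonyl group of the azide would leave it electron-poor and best suited to an electron-rich alkene. It reasoned that the lone pair of the amide nitrogen would make the acetamido alkene a good donor. The forecaster argued that the sulfonyl group on C3 would withdraw electrons from its alkene and leave a weak orbital pairing between two electron-poor partners. It concluded that the acetamido member would have the lower barrier and that a clear gap would separate the two.

Unless something else is named, barriers are counted from the complex of the two partners and given in electronic energy, in the gas phase, at ωB97M-V/def2-TZVP//B3LYP-D3(BJ)/def2-SVP. The blind forecast that the acetamido member would have the lower barrier does not hold: the barrier in electronic energy above the complex of the two partners at ωB97M-V/def2-TZVP//B3LYP-D3(BJ)/def2-SVP in the gas phase for the methylsulfonyl member, 25.4 kcal/mol, is lower than that for the acetamido member, 27.8 kcal/mol. As to the size of the gap, the blind forecast of 4.0 kcal/mol for the gap by which the acetamido member would lie below the other, both barriers taken in electronic energy above the complex of the two partners at ωB97M-V/def2-TZVP//B3LYP-D3(BJ)/def2-SVP in the gas phase, came out 6.4 kcal/mol too large. From the acetamido member to the methylsulfonyl member, the barrier in electronic energy above the complex of the two partners at ωB97M-V/def2-TZVP//B3LYP-D3(BJ)/def2-SVP in the gas phase of the methylsulfonyl member lies 2.4 kcal/mol below that of the acetamido member.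

The transition state comes next. Bond orders are Wiberg bond orders in the IAO basis, at B3LYP-D3(BJ)/def2-SVP. The bond to ask about is N6-C3, on the carbon that carries the varied group, and with it N7-C8 at the methylene end. At the transition state of the acetamido member, N7-C8 and N6-C3 are about equally far along. Across the pair, the two members are about the same in the mean share of their change in bond order that the two forming bonds have made, the share of its change in bond order that N7-C8 has made, the share of its change in bond order that N6-C3 has made and the synchronicity, all at the transition state. The transition state is early in both members.

At the end of the path stands the closed ring, and the reaction energy in electronic energy between the minima at the two ends of the path at ωB97M-V/def2-TZVP//B3LYP-D3(BJ)/def2-SVP in the gas phase for the acetamido member, -24.6 kcal/mol, and that for the methylsulfonyl member, -23.9 kcal/mol, are about the same.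

A second pair of barriers remains. The acetamido member has a 23.7 kcal/mol barrier in electronic energy above the complex of the two partners at B3LYP-D3(BJ)/def2-SVP in the gas phase for the acetamido member. The methylsulfonyl member has a 21.7 kcal/mol barrier in electronic energy above the complex of the two partners at B3LYP-D3(BJ)/def2-SVP in the gas phase for the methylsulfonyl member.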